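The forecaster was shown the structures alone: `C[C@@H](c1cccc(C(F)(F)F)c1)[S@@+:9](c1ccc(C(=O)[O-])nc1)[O-:2].C[CH2:1][Br:8]>>C[C@@H](c1cccc(C(F)(F)F)c1)[S@@+:9](c1ccc(C(=O)[O-])nc1)[O:2][CH2:1]C.[Br-:8]`. The forecaster reasoned that O2 should attack C1 from the back and that bromide should leave. The drawing shows a substitution of halide by an anion. In the reactants O2 is bonded to S9, and S9 also bears a pyridine ring with a carboxylate group. C1 bears Br8 and a methyl group. In the products O2 is bonded to C1 and Br8 stands alone as bromide. One bond forms, O2-C1, and one breaks, C1-Br8.

The forecaster judged the separation of charge to be the main difficulty. It reasoned that a positive centre would develop at sulfur while bromide took on a negative charge. It argued that the sulfur-oxygen unit was a polarized but fairly weak nucleophile. The carboxylate was thought to help somewhat, and its negative charge should make O2 a better nucleophile. The forecaster reasoned that the distance of that group would limit this help, and that the pyridine ring would offset part of it. The forecaster concluded that the barrier would stand level with that of a neutral case or slightly below it. It pictured a rather late transition state, with much of the charge transfer to bromine complete. The forecaster expected C1-Br8 to be clearly stretched from its reactant length and O2-C1 to be longer than in the product.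

The neural network potential OrbMol v2 yielded geometries and energies. The zero is the complex of both partners, in gas-phase electronic energy, where nothing else is named. The height of the step is the natural thing to ask about now. The calculation arrives at a barrier that comes to 29.3 kcal/mol. The blind forecast of 30.0 kcal/mol for the barrier turned out 0.7 kcal/mol too high. The path began from a single initial conformer.

Next comes the saddle point itself. GFN2-xTB provided the Wiberg bond orders and the charges. Its geometry carries O2-C1 with a bond order of 0.39 at the transition state and C1-Br8 with a bond order of 0.41. Beside these two stands S9-O2 with a bond order of 1.53. Between the two partners, the substrate has given up charge at the transition state, and the bromoethane has taken up charge at the saddle point.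

The distances remain. The bond to bromine shows C1-Br8 measuring 1.96 Å at the start of the path and a C1-Br8 distance of 2.68 Å at the saddle point. The guess of 2.45 Å for C1-Br8 lay 0.23 Å too short. The bond between oxygen and carbon shows O2-C1 of length 1.47 Å at the end of the path and an O2-C1 distance of 1.89 Å in the transition state. The forecast of 1.95 Å for O2-C1 ended up 0.06 Å too long. The potential approximates ωB97M-V/def2-TZVPD.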